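What sits at the reacting atoms of `CC(=O)/[CH:7]=[N+:9](/C)[O-:6].COC[N:8]=[CH2:4]>>COC[N:8]1[O:6][N:9](C)[C@H:7](C(C)=O)[CH2:4]1`? On the left you have a nitrone: C7 carries one hydrogen and an acetyl group, N9 carries a methyl group, and O6 is the oxygen on N9. Its partner is an imine with a methylene end, C4, and a methoxymethyl group on N8. As drawn, from left to right, this step is a 1,3-dipolar cycloaddition of a nitrone to an imine. This way round is one of two ways in which these two partners could add; calculation alone does not settle which way such partners take in an experiment.

Which bonds change? Two bonds form: C7-C4 joins the nitrone's carbon to the methylene carbon, and O6-N8 joins the nitrone's oxygen to the imine's nitrogen. And the two double bonds? C7-N9 drops to a single bond, and C4-N8 drops to a single bond. What about the formal charges? In the nitrone, N9 carries a positive charge and O6 a negative one; the product as drawn carries neither. What do you have at the end? A five-membered ring in which O6 stands between N8 and N9, and C4 stands between N8 and C7. C7 is a stereocentre in the product, and the drawing gives it one configuration.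

Barriers are told in electronic energy, at B3LYP-D3(BJ)/def2-SVP; every structure stays as optimised in the gas phase; a solvent model changes the energy alone; the zero of every barrier is the separated molecules. In a conductor-like polarizable continuum model of acetonitrile this step's barrier is 19.2 kcal/mol; in the SMD (solvation model based on density) continuum model of acetonitrile it is 18.2 kcal/mol: the change of model shifts the barrier by -1.0 kcal/mol. Across the 65 steps counted in this class, the same change of model shifts the barrier by -1.1 kcal/mol in the median, and by -1.7 kcal/mol to -0.6 kcal/mol in eight of ten; this step is not one of the counted; it lies within that span; most steps with a note of their own were left out of such counts, and so was this one. With a further step of the class in view, its barrier in the conductor-like model of acetonitrile less 1.1 kcal/mol stands for the one in the SMD model of acetonitrile; the margin on that is 0.6 kcal/mol, the farthest that the span runs from its median; what the margin covers is the shift's spread among the counted steps, not a model's error; the margin of this class is larger than half of its median shift (0.6 kcal/mol against 1.1 kcal/mol): in eight of ten counted steps the barrier shifts the same way, by -1.7 kcal/mol at one end and -0.6 kcal/mol at the other. This step's barrier by the rule is 19.2 kcal/mol less 1.1 kcal/mol, which is 18.1 kcal/mol, while the SMD model of acetonitrile gives 18.2 kcal/mol, and that leaves 0.1 kcal/mol, inside the margin; without the 1.1 kcal/mol of the rule the gap is 1.0 kcal/mol. This step's numbers are for its endo transition state, which lies above the exo one.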